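`COc1cc2c(c(OC[CH:7]=[CH2:1])[c:2]1)Oc1cc(C)cc(O)c1C(=O)OC2`

How far apart do C1 and C2 stand at the transition state of this step? We put the reaction on the board: `COc1cc2c(c(OC[CH:7]=[CH2:1])[c:2]1)Oc1cc(C)cc(O)c1C(=O)OC2>>COc1cc2c(c3[c:2]1[CH2:1][CH:7]CO3)Oc1cc(C)cc(O)c1C(=O)OC2`. The drawing shows an attack of an aryl radical on an allyl group that closes a six-membered ring.

Let us read the left side slowly. C2 is a ring carbon with an unpaired electron and no hydrogen. One of its ring neighbours bears the methoxy group, and the other bears the allyloxy chain. Along that chain we meet the oxygen, a methylene, then C7 and the terminal carbon C1, and C7 and C1 share the double bond. On the right side, C2 is bonded to C1, and C7 carries the unpaired electron. C1-C2 is the new bond, and C1-C7 drops to a single bond. The second aromatic ring, with its methyl and hydroxyl groups, and the ester group keep their drawn bonds.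

So we have two questions about the geometry. How long is the forming bond at the saddle point, and does C1-C7 stay close to its length in the reactant? We begin with the double bond, and the calculation shows C1-C7 at 1.32 Å at the path's reactant end. Now we look at C1-C2 at 2.35 Å in the transition structure, beside C1-C7 at 1.34 Å in the transition structure. The new ring shows C1-C2 of length 1.51 Å in the path's last minimum, alongside C1-C7 at 1.48 Å at the product end of the path.

Now for the energies: what is the barrier, and where does the step finish? For the energies, we take the setting: gas-phase free energy (298 K and 1 atm, low modes treated after Grimme), with barriers measured from the minimum at the start of the path. The source of the energies and geometries is a neural network potential named OrbMol v2. For this ring closure we find a barrier of 5.9 kcal/mol. The step closes with a reaction energy of -40.9 kcal/mol, from the first minimum to the last. The barrier is that of one starting conformer. The potential aims to copy ωB97M-V in def2-TZVPD.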